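`C[C:6]1(C)[CH:9]=[CH:3][CH:5]=[CH:1][S:2]1>>C[C:6](C)=[CH:9]/[CH:3]=[CH:5]\[CH:1]=[S:2]`

`C[C:6]1(C)[S:2][CH:1]=[CH:5][CH:3]=[C:9]1c1cccc(Cl)c1>>C[C:6](C)=[C:9](c1cccc(Cl)c1)/[CH:3]=[CH:5]\[CH:1]=[S:2]`

One class holds both reactions shown: taken from left to right as drawn, either one is a six-electron ring opening of a 2H-thiopyran, in which the bond from sulfur to the saturated ring carbon breaks, to an open-chain thiocarbonyl compound with a cis middle double bond.

In the hydrogen member and in the 3-chlorophenyl member alike, the left-hand side is a six-membered ring of five carbon atoms and one sulfur atom, with two methyl groups on its saturated carbon. That carbon is C6, bonded to S2 and to C9, and the ring runs on from C9 through C3, C5 and C1 back to S2. The right-hand side of each is an open chain with S2 at one end, as the sulfur of a thiocarbonyl group on C1, and C6 at the other, as the carbon bearing the two methyl groups. The changes between the two sides are the same in both members. S2-C6 breaks. S2-C1 rises to a double bond, C6-C9 rises to a double bond, and C3-C5 rises to a double bond. C9-C3 drops to a single bond, and C5-C1 drops to a single bond. The one group changed from member to member stands on C9: a hydrogen atom in the hydrogen member, a 3-chlorophenyl group in the 3-chlorophenyl member. On the left-hand side C9 is the ring atom next to C6; on the right-hand side it is the chain atom double-bonded to C6. On both sides, then, the group sits on an atom whose bonds change. The chlorine atom lies further off, at the meta position of the phenyl ring.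

Either member's reaction energy is a difference between the reactant and the product, each at its lowest located minimum: right-hand side less left-hand side; neither the kind of energy nor the medium changes: each number is an electronic reaction energy in the gas phase; structures are not part of the comparison: reactants and products are those optimised at B3LYP-D3(BJ)/def2-SVP for both levels; a difference of 1.0 kcal/mol or less is too close to call; above that, the lower reaction energy is the more negative or less positive one.

At B3LYP-D3(BJ)/def2-SVP the hydrogen member shows a reaction energy of 10.9 kcal/mol, the 3-chlorophenyl member one of 15.8 kcal/mol: a difference of 4.9 kcal/mol, and the hydrogen member lies lower.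

The reaction energies at B3LYP-D3(BJ)/def2-TZVP are 10.0 kcal/mol (the hydrogen member) and 14.5 kcal/mol (the 3-chlorophenyl member); the difference comes to 4.5 kcal/mol, and the lower value belongs to the hydrogen member.

Run the 3-chlorophenyl member's reaction forwards and the hydrogen member's backwards, on paper: the energy of that exchange is the 3-chlorophenyl member's reaction energy less the hydrogen member's.

On going from B3LYP-D3(BJ)/def2-SVP to B3LYP-D3(BJ)/def2-TZVP the reaction energy of the hydrogen member shifts by -0.9 kcal/mol, the one of the 3-chlorophenyl member by -1.3 kcal/mol; the difference between the two changes by 0.4 kcal/mol, from +4.9 kcal/mol to +4.5 kcal/mol.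

For this class the count runs over 263 pairs, which draw on 242 reactions: signs aside, the median is 0.6 kcal/mol for a reaction energy's shift and 0.4 kcal/mol for a difference's change, and 0.7 kcal/mol bounds the change in eight pairs out of ten; ranking is possible at B3LYP-D3(BJ)/def2-SVP for 222 pairs: at B3LYP-D3(BJ)/def2-TZVP the ranking comes out the same in 216, opposite in none, too close to call in 6; this pair is part of that count.

Given a further pair from this class, the difference at B3LYP-D3(BJ)/def2-TZVP can be put equal to the one at B3LYP-D3(BJ)/def2-SVP, a rule that is off by 0.7 kcal/mol or less eight times out of ten; the ranking is kept in 216 of 222 ranked pairs; for a single reaction energy the median shift is 0.6 kcal/mol, above the difference's 0.4 kcal/mol yet under two times that; the accuracy of either level is not what these counts test.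

This pair: a change of 0.4 kcal/mol in the difference, within the 0.7 kcal/mol that covers eight pairs in ten; and the hydrogen member keeps the lower reaction energy from B3LYP-D3(BJ)/def2-SVP to B3LYP-D3(BJ)/def2-TZVP.

How often such an estimate holds was counted on some computed cases of the class; for further cases it may hold less often.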